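`CC(C)C[C:9]#[N+:4][S-:5].FC(F)(F)[C:1]#[CH:7]`

Which bonds have to be made here, and between which atoms? Find C9, C7, S5 and C1 in `CC(C)C[C:9]#[N+:4][S-:5].FC(F)(F)[C:1]#[CH:7]>>CC(C)C[c:9]1[n:4][s:5][c:1](C(F)(F)F)[cH:7]1`. As drawn, from left to right, this step is a 1,3-dipolar cycloaddition of a nitrile sulfide to an alkyne.

Two bonds form: C9-C7 and S5-C1. None of the drawn bonds breaks. Two other bonds take part: C9-N4 and C7-C1, each drawn as a triple bond on the left, give up bond order and end as bonds of a ring.

What do you have on the left? The nitrile sulfide `CC(C)C[C:9]#[N+:4][S-:5]` is a chain of three atoms, C9, N4 and S5, with the triple bond between C9 and N4. Its formal charges, as drawn, are plus on N4 and minus on S5. C9 carries an isobutyl group, attached through its methylene carbon. The partner `[CH:7]#[C:1]C(F)(F)F` is a terminal alkyne: C7 bears one hydrogen, and C1 bears the trifluoromethyl group.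

Which end of the alkyne meets which end of the nitrile sulfide? The labels tell you: the hydrogen-bearing C7 joins the carbon end, C9, and the trifluoromethyl-bearing C1 joins the sulfur end, S5.

Now count the atoms: three come from the nitrile sulfide and two from the alkyne. The product `CC(C)C[c:9]1[cH:7][c:1](C(F)(F)F)[s:5][n:4]1` is an isothiazole, with a new five-membered ring closed by C9-C7 and S5-C1. What does each atom carry there? C9 has the isobutyl group, C7 its hydrogen and C1 the trifluoromethyl group, while N4 and S5 are drawn without formal charges.

Counted from the separated molecules: electronic energies, gas phase, geometries from B3LYP-D3(BJ)/def2-SVP throughout. The barrier of this step: 3.9 kcal/mol at B3LYP-D3(BJ)/def2-SVP; 6.2 kcal/mol at B3LYP-D3(BJ)/def2-TZVP; the move, +2.3 kcal/mol. Eight of ten of the 298 steps of its class computed alike show a move between +1.8 kcal/mol and +3.4 kcal/mol, with a median of +2.4 kcal/mol: this step lies inside that span. Add the class's median to a barrier at B3LYP-D3(BJ)/def2-SVP: in eight of ten or more of these steps the sum lay within 1.0 kcal/mol of the barrier at B3LYP-D3(BJ)/def2-TZVP; on a next step of the class allow for as much. For this step too the sum came within the allowance: 6.3 kcal/mol, 0.1 kcal/mol from its barrier at B3LYP-D3(BJ)/def2-TZVP.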